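The forecaster saw the two drawn molecules, the adduct, the list of bonds that change and the method to be used. It saw no energy, no distance and no bond order.

What do the structures say? Partner A is `[cH:7]1[cH:3][cH:9]o[cH:2]1`, which bears C2, C3, C7 and C9, and partner B is `C/[CH:1]=[CH:5]/[N+](=O)[O-]`, which bears C1 and C5. Partner A is a five-membered ring with one oxygen atom, and C9 and C2 are the two carbons next to that oxygen. In partner B a methyl group stands on C1 and the nitro group on C5. The whole change is `o1[cH:9][cH:3][cH:7][cH:2]1.C/[CH:1]=[CH:5]/[N+](=O)[O-]>>C[C@@H:1]1[C@H:9]2O[C@H:2]([CH:7]=[CH:3]2)[C@H:5]1[N+](=O)[O-]`. C9-C1 forms and C2-C5 forms, so a new six-membered carbon ring closes, bridged by the oxygen atom. C3-C7 rises to a double bond, while C1-C5 drops to a single bond. The transition state treated is the exo one, with six reacting atoms in a ring.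

Which of the new bonds would be the shorter at the saddle point? The forecaster reasoned that the nitro group polarises the alkene and leaves the carbon remote from it, C1, as the more electrophilic end. It thought that C5 would be the carbon on which the nitro group steadies the electrons left over. The ring carbon of partner A should therefore engage C1 more closely, and C2-C5 was expected to stay distinctly longer. The forecaster thought that the methyl group on C1 would damp this difference and that it would not reverse it.

How high would the barrier be, and where on the path would the saddle point lie? The forecaster argued that the barrier would be set by what the ring of partner A gives up when its cyclic conjugation is broken, weighed against the pull of the nitro group. It expected a height in the middle range from this balance. Because one bond should still be long and the ring only partly disturbed, the forecaster judged that the transition state would be early.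

Now the geometry of the optimised saddle point. For the bond to the methyl-bearing carbon, the calculation finds a C9-C1 distance of 1.97 Å at the transition state. On this length, the forecast of 2.15 Å for C9-C1 was 0.18 Å too long.

The bond to the nitro-bearing carbon comes next, and the same structure has a C2-C5 distance of 2.26 Å. The forecast of 2.55 Å for C2-C5 was 0.29 Å too long. Side by side, C2-C5 at the transition state, 2.26 Å, is longer than C9-C1, 1.97 Å.

How far have the bonds changed? A word on the measure is needed: the bond orders are of Wiberg's kind, in the IAO basis and the charges are IAO charges, at B3LYP-D3(BJ)/def2-SVP. Counted in this way, C9-C1 has made 55% of its change in bond order at the transition state, and C2-C5 has made 35% of its change in bond order. Over the pair, on average the two forming bonds stand at 45% of their change in bond order. As to the place of the saddle point on the path, the blind forecast that the transition state would be early does not hold: the saddle point is central.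

Does charge move between the partners? In the computed structure partner A has given up 0.20 e of charge at the transition state, and partner B has taken up 0.20 e of charge at the transition state.

The last question is the height. Concerning the convention, barriers are counted from the separated molecules; unless something else is named they are given in electronic energy, in the gas phase, at B3LYP-D3(BJ)/def2-TZVP//B3LYP-D3(BJ)/def2-SVP. At the level of the geometry, the 22.1 kcal/mol of electronic energy to distort partner A, the 17.2 kcal/mol of electronic energy to distort partner B and the electronic interaction energy of -22.6 kcal/mol between them add up to the barrier of 16.7 kcal/mol in electronic energy above the separated molecules at B3LYP-D3(BJ)/def2-SVP in the gas phase. With the energy refined on that geometry, the climb comes out as a barrier in electronic energy above the separated molecules at B3LYP-D3(BJ)/def2-TZVP//B3LYP-D3(BJ)/def2-SVP in the gas phase that comes to 20.5 kcal/mol. Regarding this number, the blind forecast of 17.0 kcal/mol for the barrier in electronic energy above the separated molecules at B3LYP-D3(BJ)/def2-TZVP//B3LYP-D3(BJ)/def2-SVP in the gas phase was 3.5 kcal/mol too low.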